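`COC(=O)[C:4](S(C)(=O)=O)=[N+:6]=[N-:9].c1cc([C:8]#[CH:2])ccn1`

Start with the ring of five reacting atoms at the saddle point of this step: C4, N6, N9, C2 and C8, all labelled in the reaction as drawn, `COC(=O)[C:4](S(C)(=O)=O)=[N+:6]=[N-:9].c1cc([C:8]#[CH:2])ccn1>>COC(=O)[C@@:4]1(S(C)(=O)=O)[N:6]=[N:9][CH:2]=[C:8]1c1ccncc1`. What do you see in the left-hand partner? C4 carries no hydrogen. It bears a methyl ester group and a methylsulfonyl group, and a chain of two nitrogens stands on it: C4 is drawn double to N6 and N6 double to N9, with a formal plus on N6 and a formal minus on N9. And the right-hand partner? It is an alkyne with two different ends. C2 is the terminal carbon and keeps its hydrogen, while C8 bears the pyridine ring, joined through the ring carbon opposite the ring nitrogen.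

Which bonds must form? Look at the product: C4 is bonded to C8, and N9 is bonded to C2. So C4-C8 forms and N9-C2 forms, and the two ends of the diazo unit are the atoms that take up the new bonds. What happens to the bonds already there? C4-N6 drops to a single bond, and C8-C2 drops to a double bond. N6-N9 is drawn double on both sides. Where do the formal charges go? The product as drawn bears none. And what does C4 look like at the end? It holds four single bonds, to the ester carbon, to sulfur, to N6 and to C8, and the product is drawn with one configuration at that carbon. The pyridine ring stays on C8, which now belongs to a five-membered ring of the drawn product. How high is the barrier to this step?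

Each number in a solvent rests on single points at the gas-phase geometries, in electronic energy at B3LYP-D3(BJ)/def2-SVP, and is set against the gas phase; the barrier is counted from the complex of the two partners; up to 0.5 kcal/mol counts as about the same. The calculation gives this step a barrier of 27.0 kcal/mol in the gas phase. Acetonitrile lowers the barrier by 0.4 kcal/mol in the conductor-like model and lowers it by 0.9 kcal/mol in SMD: the first counts as about the same as in the gas phase. Toluene lowers the barrier by 0.2 kcal/mol in the conductor-like model and lowers it by 0.6 kcal/mol in SMD: the first counts as about the same as in the gas phase. In the conductor-like model the barrier comes out about the same in acetonitrile and in toluene: 0.2 kcal/mol apart. The charges are IAO charges. The labelled atoms are C4, the carbon with the ester and methylsulfonyl groups, N6 and N9 of the diazo unit, and C8 and C2 of the alkyne, and at them C4-C8 and N9-C2 form, C4-N6 drops to a single bond and C8-C2 drops to a double bond. The labelled atoms bear 0.27 e less charge, whatever its sign, at the transition state than at the reactant end of the path. Take 100 steps computed alike whose labelled atoms bear over 0.10 e less charge, signs aside, at the transition state: acetonitrile in the conductor-like model lowers the barrier in 31 of them, leaves it about the same in 35 and raises it in 34; this step is among the 35 with about the same barrier; in SMD acetonitrile lowers this step's barrier.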